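What happens when this imine meets formaldehyde, and how high is the climb?

Let us begin with what is drawn: `[H]/[N:2]=[C:3](\C)C(C)N.O=[CH2:9]>>CC(N)[CH:3](C)[NH:2][CH:9]=O`. On the left, C3 carries a methyl group and a neighbouring carbon, and that neighbour bears a methyl group of its own and an amino group. C3 is doubly bonded to N2, and N2 carries one hydrogen. In the partner, C9 is doubly bonded to oxygen and carries two hydrogens, one of which is named H9.

Now compare the two sides. On the right, C3 has four neighbours instead of three, and H9 is the new one. N2 has three neighbours instead of two, and C9 is the new one. C9 still has its oxygen and one hydrogen, so a formyl group now stands on N2. The amino group is drawn the same on both sides. Reading the change off the drawing, C3-H9 forms, N2-C9 forms, C9-H9 breaks, and C3-N2 drops to a single bond. At the transition state, the reacting atoms N2, C9, H9 and C3 form a ring of four atoms.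

What could one foresee from the structures alone? One would expect the attack of N2 on C9 to be the easy part and to come first. The forecaster reasoned that this attack would make H9 more ready to leave C9 as a hydride. H9 would then swing across to C3, and that costly motion should set the barrier. The forecaster reasoned that one hydrogen bridging two carbons in a ring of four atoms would demand a great deal of energy. The forecaster guessed a value for the barrier on those lines. The forecaster pictured the transition state midway along the path, with the hydrogen in transit. Behind the saddle, the path should show a distinct second stage in which the hydrogen would complete its transfer.

Let us now walk along the path, and two conventions come along. Unless something else is named, an energy here is an electronic energy at B3LYP-D3(BJ)/def2-SVP in the gas phase, and a barrier is counted from the complex of the two partners. By bond order is meant the Wiberg bond order in the IAO basis.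

Take the three bonds around H9 and N2, and see where they stand on the way up: at 25% of the stretch of the path in which the bonds change the electronic energy at B3LYP-D3(BJ)/def2-SVP in the gas phase is 45.4 kcal/mol above the complex of the two partners, with C3-H9 at 1.71 Å (bond order 0.15), N2-C9 at 1.73 Å (0.55), C9-H9 at 1.21 Å (0.69).

Where on the path does the top of the climb lie? The transition state lies at 28% of the stretch of the path in which the bonds change. What does the molecule look like there? At 28% of the stretch of the path in which the bonds change the electronic energy at B3LYP-D3(BJ)/def2-SVP in the gas phase is 46.4 kcal/mol above the complex of the two partners, with C3-H9 at 1.62 Å (bond order 0.23), N2-C9 at 1.70 Å (0.62), C9-H9 at 1.26 Å (0.60). Compare the two new bonds at this spot: at the transition state, C3-H9 is less advanced than N2-C9. The blind forecast that the transition state would be central does not hold: judged by how far the bond changes have come, the transition state is early.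

How high is that saddle? The calculation arrives at a 46.4 kcal/mol barrier in electronic energy above the complex of the two partners at B3LYP-D3(BJ)/def2-SVP in the gas phase, and beside it stands a 47.5 kcal/mol barrier in electronic energy above the complex of the two partners at ωB97M-V/def2-TZVP//B3LYP-D3(BJ)/def2-SVP in the gas phase. On the height, the blind forecast of 38.0 kcal/mol for the barrier in electronic energy above the complex of the two partners at B3LYP-D3(BJ)/def2-SVP in the gas phase was 8.4 kcal/mol too low.

Past the saddle, look once more at H9 and its distance to each carbon, and at N2 and C9 as well. At 49% of the stretch of the path in which the bonds change the electronic energy at B3LYP-D3(BJ)/def2-SVP in the gas phase is 11.9 kcal/mol above the complex of the two partners, with C3-H9 at 1.12 Å (bond order 0.82), N2-C9 at 1.53 Å (0.93), C9-H9 at 1.72 Å (0.08). The point at 49% of that stretch is not the path's end: its energy stands 45.2 kcal/mol above the minimum at the product end of the path. The step comes with a reaction energy in electronic energy between the minima at the two ends of the path at B3LYP-D3(BJ)/def2-SVP in the gas phase that comes to -33.3 kcal/mol.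

Do the bonds change together, or one after the other? N2-C9 reaches half of its change at 29% of the stretch of the path in which the bonds change. C9-H9 reaches half of its change at 32% of that stretch. C3-H9 reaches half of its change at 34% of that stretch. The blind forecast that the path would run in two stages does not hold: along the path the bonds change in one stage. As for the sequence, the forecast that N2-C9 would change before C9-H9 along the path stays open: the calculation does not settle it.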